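`COC[C@@H:1]([CH:6]=[CH2:9])[N+:5](C)(C)[O-:7]`

Start with what sits on C1. In the starting amine oxide `COC[C@@H:1]([CH:6]=[CH2:9])[N+:5](C)(C)[O-:7]`, C1 carries a hydrogen, a methoxymethyl group, the vinyl group made of C6 and C9, and the nitrogen N5. N5 in turn carries two methyl groups and the oxygen O7, with a formal plus charge on N5 and a formal minus charge on O7. Walk along the chain from O7 through N5, C1 and C6, and the terminal methylene C9 stands at the far end.

The change as drawn for one of the two outcomes is `COC[C@@H:1]([CH:6]=[CH2:9])[N+:5](C)(C)[O-:7]>>COC/[CH:1]=[CH:6]\[CH2:9][O:7][N:5](C)C`. C9-O7 forms and C1-N5 breaks. C6-C1 rises to a double bond and C9-C6 drops to a single bond. Nitrogen and oxygen stay joined, and the methoxymethyl group stays on C1.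

The fork lies in the shape of the new double bond. The same bonds change on both paths, and each path goes by the name of its alkene: the Z-alkene `COC/[CH:1]=[CH:6]\[CH2:9][O:7][N:5](C)C` and the E-alkene `COC/[CH:1]=[CH:6]/[CH2:9][O:7][N:5](C)C`. The methoxymethyl group and C9 stand on the same side of the double bond in the Z-alkene and on opposite sides in the E-alkene.

The forecaster pictured one cyclic transition structure for both paths, differing only in where the methoxymethyl group would point. The forecaster reasoned that on the E-alkene path this group would sit away from the methyl groups on N5. The forecaster reasoned that on the Z-alkene path it would have to fold inward over the ring and brush against a methyl group on N5 and the hydrogens on C9. The forecaster expected that the E-alkene path would have the lower barrier. The forecaster judged that the gap would be of the size that a medium group brings when placed inside instead of outside a compact ring.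

The level is ωB97M-V/def2-TZVP//B3LYP-D3(BJ)/def2-SVP in the gas phase, the energies are given in electronic energy and a barrier is counted from the reactant at its lowest located minimum, unless something else is named. On the ranking of the two paths, the blind forecast that the E-alkene path would have the lower barrier holds: the barrier in electronic energy above the reactant at its lowest located minimum at ωB97M-V/def2-TZVP//B3LYP-D3(BJ)/def2-SVP in the gas phase on the Z-alkene path, 25.1 kcal/mol, is higher than that on the E-alkene path, 20.5 kcal/mol. The blind forecast of 2.0 kcal/mol for the gap by which the E-alkene path would lie below the other, both barriers taken in electronic energy above the reactant at its lowest located minimum at ωB97M-V/def2-TZVP//B3LYP-D3(BJ)/def2-SVP in the gas phase, came out 2.6 kcal/mol too small.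

Put as one gap, the barrier in electronic energy above the reactant at its lowest located minimum at ωB97M-V/def2-TZVP//B3LYP-D3(BJ)/def2-SVP in the gas phase of the Z-alkene path lies 4.6 kcal/mol above that of the E-alkene path. On these barriers, the E-alkene path is favoured over the Z-alkene path, of the paths computed. The two products can be set beside each other as well: the reaction energy in electronic energy between the reactant and the product, each at its lowest located minimum at ωB97M-V/def2-TZVP//B3LYP-D3(BJ)/def2-SVP in the gas phase on the E-alkene path, -11.3 kcal/mol, and that on the Z-alkene path, -10.4 kcal/mol, are about the same. A second pair of barriers comes with the geometries themselves: the barrier in electronic energy above the reactant at its lowest located minimum at B3LYP-D3(BJ)/def2-SVP in the gas phase on the Z-alkene path, 14.7 kcal/mol, is higher than that on the E-alkene path, 10.1 kcal/mol.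

What do the two transition states look like? By bond order is meant the Wiberg bond order in the IAO basis, at B3LYP-D3(BJ)/def2-SVP. The transition state is central in both paths, and the two paths are about the same in the C9-O7 distance, the mean share of their change in bond order that the two forming and breaking bonds have made and the synchronicity, all at the transition state. The Z-alkene path comes to its saddle point with 2.23 Å for C9-O7 and 2.23 Å for C1-N5 at the Z-alkene transition state, and at the Z-alkene transition state, C9-O7 is less advanced than C1-N5. Its E-alkene counterpart shows 2.24 Å for C9-O7 and 2.15 Å for C1-N5 at the E-alkene transition state, and C1-N5 is further along than C9-O7 at the E-alkene transition state. Set side by side at the breaking bond, C1-N5 at the E-alkene transition state, 2.15 Å, is shorter than that bond at the Z-alkene transition state, 2.23 Å.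

Does the C1-N5 distance at the transition state go along with the barrier here?

In this pair the lower barrier in electronic energy above the reactant at its lowest located minimum at ωB97M-V/def2-TZVP//B3LYP-D3(BJ)/def2-SVP in the gas phase goes with the shorter C1-N5 distance at the transition state.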